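`COC(=O)[C:4]1=[CH:5][C@@H:7]2[C:10](=O)[O:9][C@H:1]1[C:2](C(F)(F)F)=[C:3]2C`

Which bonds are made and which broken between the labelled atoms, C7-C10 and C1-O9 included, in `COC(=O)[C:4]1=[CH:5][C@@H:7]2[C:10](=O)[O:9][C@H:1]1[C:2](C(F)(F)F)=[C:3]2C>>COC(=O)[c:4]1[cH:5][cH:7][c:3](C)[c:2](C(F)(F)F)[cH:1]1.O=[C:10]=[O:9]`?

The step drawn here, read from left to right, is a retro-Diels-Alder loss of carbon dioxide from the bicyclic adduct of a 2-pyrone and an alkyne.

What is the molecule on the left? The reactant `COC(=O)[C:4]1=[CH:5][C@@H:7]2[C:10](=O)[O:9][C@H:1]1[C:2](C(F)(F)F)=[C:3]2C` holds a six-membered carbon ring with a two-atom bridge across it. In the labelled drawing the ring runs C4, C5, C7, C3, C2, C1, and the bridge consists of C10 and O9, with a carbonyl oxygen on C10.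

Which bonds go? C7-C10 and C1-O9 break, and each of them ties the bridge to the ring. The drawing has no bond that forms between atoms that are apart on the left.

What stands on the right? There are two molecules. The bridge leaves as carbon dioxide, `O=[C:10]=[O:9]`, in which O9-C10 rises to a double bond beside the carbonyl oxygen on C10. The ring of six carbons becomes the benzene ring of `COC(=O)c1ccc(C)c(C(F)(F)F)c1`.

What of the bonds inside the ring? C5-C4 and C3-C2 are drawn double on the left, while C7-C5, C7-C3, C4-C1 and C1-C2 are drawn single there. Each of these is a bond of the benzene ring on the right.

What sits at the reacting atoms? C7 and C1 each carry one hydrogen. C7 is bonded to C5 and C3 besides C10, and C1 to C4 and C2 besides O9. The methyl ester group stands on C4 and the trifluoromethyl group on C2, both next to C1, and the methyl group stands on C3, next to C7.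

The two levels differ in how the energy is computed, not in the structures: the geometries are those of B3LYP-D3(BJ)/def2-SVP; all energies are electronic energies in the gas phase; each reaction energy is taken between the separate, relaxed molecules of the two sides.

From B3LYP-D3(BJ)/def2-SVP to ωB97M-V/def2-TZVP this step's reaction energy goes from -46.3 kcal/mol to -43.1 kcal/mol, a shift of +3.2 kcal/mol.

Among the 367 steps counted for this class, the same change of level shifts the reaction energy by +3.6 kcal/mol in the median, by +3.0 kcal/mol to +4.4 kcal/mol in eight of ten; among those counted, this step lies inside that span.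

On a further step of the class, add 3.6 kcal/mol to its reaction energy at B3LYP-D3(BJ)/def2-SVP to estimate the one at ωB97M-V/def2-TZVP, usually to within 0.8 kcal/mol, that span's farthest reach from its median; it is the shift's spread that the margin measures: how near either level comes to the true value is another matter.

Worked on this step, -46.3 kcal/mol plus 3.6 kcal/mol makes -42.7 kcal/mol; the value computed at ωB97M-V/def2-TZVP is -43.1 kcal/mol; the difference, 0.4 kcal/mol, is inside the margin.

How often such an estimate holds was counted on some computed cases of the class; for further cases it may hold less often.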